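Let me read the drawing. The hydroxymethyl reaction is `CC(C)[C:4]#[N+:6][O-:8].OC[C:2]#[CH:5]>>CC(C)[c:4]1[n:6][o:8][cH:5][c:2]1CO`. On the left I see `CC(C)[C:4]#[N+:6][O-:8]`. Its isopropyl group sits on C4, C4 is joined to N6, and N6 carries O8. Beside it stands `[CH:5]#[C:2]CO`. C2 and C5 are the two ends of its triple bond, C2 bears the hydroxymethyl group, and C5 bears a hydrogen. Two bonds must form: C4-C2 and O8-C5. The product `CC(C)c1nocc1CO` holds a five-membered ring.

One change separates the two members. The other alkyne is `[CH:5]#[C:2]C(F)(F)F`, with a trifluoromethyl group in the same place. The group that varies sits directly on C2, an atom that gains a bond.

What should that do? The forecaster reasoned that the trifluoromethyl group would pull electron density out of the triple bond. It reasoned that this pull would lower the empty orbital of that bond. The hydroxymethyl group was thought to leave the triple bond close to an unactivated one. The forecaster expected the trifluoromethyl group to come up against the isopropyl group, and it judged that this contact would cost less than the electronic gain. The forecaster expected the trifluoromethyl member to have the lower barrier, and it guessed a size for the gap.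

I fix the terms for the energies: unless something else is named, barriers are counted from the separated molecules and given in electronic energy, in the gas phase, at ωB97M-V/def2-TZVP//B3LYP-D3(BJ)/def2-SVP. On the direction, the blind forecast that the trifluoromethyl member would have the lower barrier holds: the barrier in electronic energy above the separated molecules at ωB97M-V/def2-TZVP//B3LYP-D3(BJ)/def2-SVP in the gas phase for the hydroxymethyl member, 13.6 kcal/mol, is higher than that for the trifluoromethyl member, 9.5 kcal/mol. The blind forecast of 2.0 kcal/mol for the gap by which the trifluoromethyl member would lie below the other, both barriers taken in electronic energy above the separated molecules at ωB97M-V/def2-TZVP//B3LYP-D3(BJ)/def2-SVP in the gas phase, came out 2.1 kcal/mol too small. Stated from one member to the other, the barrier in electronic energy above the separated molecules at ωB97M-V/def2-TZVP//B3LYP-D3(BJ)/def2-SVP in the gas phase of the hydroxymethyl member lies 4.1 kcal/mol above that of the trifluoromethyl member.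

Now each transition state, one bond at a time. The varied carbon is C2, and its new bond is C4-C2. In the optimised structures, C4-C2 at the transition state of the trifluoromethyl member, 2.29 Å, is longer than that bond at the transition state of the hydroxymethyl member, 2.24 Å. Then I turn to the terminal carbon and its new bond, O8-C5. O8-C5 at the transition state of the trifluoromethyl member, 2.22 Å, is shorter than that bond at the transition state of the hydroxymethyl member, 2.28 Å.

How far has each bond come? I need a measure for that, and by bond order is meant the Wiberg bond order in the IAO basis, at B3LYP-D3(BJ)/def2-SVP. At the transition state of the hydroxymethyl member, C4-C2 and O8-C5 are about equally far along. At the transition state of the trifluoromethyl member, C4-C2 and O8-C5 are about equally far along. Side by side, the two members are about the same in the share of its change in bond order that C4-C2 has made and the share of its change in bond order that O8-C5 has made, all at the transition state. As for the position on the path, the transition state is early in both members.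

Where does the step end? The reaction energy in electronic energy between the separate, relaxed molecules of the two sides at ωB97M-V/def2-TZVP//B3LYP-D3(BJ)/def2-SVP in the gas phase for the trifluoromethyl member, -89.6 kcal/mol, is lower than that for the hydroxymethyl member, -84.1 kcal/mol.

I return to the barriers once. The barrier in electronic energy above the separated molecules at B3LYP-D3(BJ)/def2-SVP in the gas phase for the hydroxymethyl member, 7.9 kcal/mol, is higher than that for the trifluoromethyl member, 4.7 kcal/mol.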